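Notes to self on this step: `COC(=O)[C:6]#[N+:3][N-:8]C.N#CC[N:1]=[CH2:4]>>COC(=O)[C:6]1=[N:3][N:8](C)[CH2:4][N:1]1CC#N`.

As drawn, from left to right, this step is a 1,3-dipolar cycloaddition of a nitrile imine to an imine.

Bonds to make: C6-N1 and N8-C4, two new bonds, each joining one molecule to the other. No bond is lost outright. The left side has two molecules. The nitrile imine `C[N-:8][N+:3]#[C:6]C(=O)OC` is a chain of C6, N3 and N8, with C6-N3 drawn triple. N3 carries the formal plus charge and N8 the formal minus charge. C6 bears a methyl ester group, attached through the carbonyl carbon, and N8 bears a methyl group. The imine `[CH2:4]=[N:1]CC#N` has N1 double-bonded to C4, and C4 is a methylene end with two hydrogens. N1 bears a cyanomethyl group, with one carbon between N1 and the cyano group. The right side is one molecule with no formal charges, `COC(=O)[C:6]1=[N:3][N:8](C)[CH2:4][N:1]1CC#N`, a five-membered ring running C6, N3, N8, C4, N1 and back to C6. C6-N3 is drawn double there, and N1-C4 drops to a single bond. C4 now stands between two ring nitrogens. N1 and N8 each have three single bonds, one of them to C4 and one to a substituent carbon.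

The two levels differ in how the energy is computed, not in the structures: the geometries are those of B3LYP-D3(BJ)/def2-SVP; by reaction energy is meant the difference between the separate, relaxed molecules of the two sides; the energies are electronic, in the gas phase. The reaction energy of this step is -64.4 kcal/mol at B3LYP-D3(BJ)/def2-SVP, -65.9 kcal/mol at ωB97M-V/def2-TZVP; the shift is -1.5 kcal/mol. Among the 49 steps counted for this class, the same change of level shifts the reaction energy by -3.0 kcal/mol in the median, by -4.9 kcal/mol to -1.7 kcal/mol in eight of ten; among those counted, this step lies over that span. For a further step in this class, its reaction energy at B3LYP-D3(BJ)/def2-SVP less 3.0 kcal/mol stands for the one at ωB97M-V/def2-TZVP, usually to within 1.9 kcal/mol (how far that span reaches from its median); the margin tells how well the one level can stand in for the other in this class, not how accurate either is. This step by the rule: -64.4 kcal/mol less 3.0 kcal/mol comes to -67.4 kcal/mol, against -65.9 kcal/mol at ωB97M-V/def2-TZVP; the difference, 1.5 kcal/mol, is inside the margin; a step beyond the span's end nearer the median can still lie inside the margin, which is the span's longer side.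

How often such an estimate holds was counted on some computed cases of the class; for further cases it may hold less often.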